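Bonds to make and break, by atom label, come straight off the drawing: `[H]/[N:8]=[CH:5]\C.C[C:2](C)(C)[O:9]N>>C[CH:5]([NH:8][C:2](C)(C)C)[O:9]N`. In this step a carbon-nitrogen bond forms, a carbon-oxygen bond forms, a carbon-oxygen bond breaks and a carbon-nitrogen double bond becomes a single bond; the steps of its class, steps that start from two molecules, taken from a public data set and computed anew, all share this pattern of bonds between the same elements. In the steps of one class the same bonds change and the same ones share an atom; the members have at most 10 non-hydrogen atoms.

C2-N8 and O9-C5 are the two bonds to make, C2-O9 is the one to break, and C5-N8 drops to a single bond. One molecule is ethanimine, the imine of acetaldehyde: C5 is doubly bonded to N8 and carries one hydrogen and a methyl group, and N8 carries one hydrogen. The other is the tert-butyl ether of hydroxylamine. Its C2 is the quaternary carbon of the tert-butyl group, with three methyl groups and O9 on it. O9 links C2 to an unlabelled nitrogen, the amino group of the ether, which carries two hydrogens. The four labelled atoms are the whole of the reacting set: C2 and O9 from the ether, C5 and N8 from the imine. At the saddle point these four form a ring of four atoms, in the order C2, N8, C5, O9. In the product C5 is a saturated carbon bearing N8, O9, one hydrogen and the methyl group; N8 is the nitrogen of a secondary amine, bearing C5, C2 and one hydrogen; O9 stands between C5 and the amino nitrogen; C2 bears N8 and its three methyl groups.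

The two barriers are taken from the separated molecules; one level serves throughout, B3LYP-D3(BJ)/def2-SVP, for geometries and harmonic frequencies too; free energies are for ideal gases at 1 atm each, 298.15 K; in this class two molecules meet at the saddle point. The Gibbs free energy of activation is the electronic barrier plus the changes in zero-point energy and thermal enthalpy, plus the entropy term, which is minus the temperature times the change in entropy. For this step the calculation gives 64.1 kcal/mol in electronic energy and 76.0 kcal/mol in free energy: its correction is +11.9 kcal/mol. By itself the entropy term is +12.6 kcal/mol: two molecules that moved freely are one unit at the saddle point, and that motion is now vibration. In the 65 steps counted for this class the median correction is +12.3 kcal/mol, four in five from +10.7 kcal/mol to +14.0 kcal/mol; this step's correction lies inside that range. To estimate a further step of this class, add 12.3 kcal/mol to its electronic barrier and expect to be within 1.7 kcal/mol, as for at least four in five counted steps. Applied here the rule yields 76.4 kcal/mol, the calculation 76.0 kcal/mol; that leaves 0.4 kcal/mol, which is inside the margin. This step's electronic barrier is better taken from ωB97M-V/def2-TZVP, which on the same geometries gives 73.6 kcal/mol.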